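Two bonds have to break in `O=[S@:7]1[CH2:6][C:9](Cl)=[CH:5][CH2:8][O:3]1>>O=[S:7]=[O:3].Cl[C:9](=[CH2:6])[CH:5]=[CH2:8]`: C6-S7 and C8-O3. Nothing has to be joined to a new partner. The bonds to be made are double bonds between atoms that are already linked: C6-C9 rises to a double bond, C5-C8 rises to a double bond and O3-S7 rises to a double bond. To pay for those, C9-C5 drops to a single bond.

Walk round the ring as drawn and these changes are easy to place. It has six members: S7, C6, C9, C5, C8 and O3, closing back on S7. S7 also carries an oxygen outside the ring, and as drawn it is a stereocentre. C6 is a methylene group on sulfur, and C8 is a methylene group on the ring oxygen O3. C9 carries the chlorine, C5 carries a hydrogen, and the one carbon-carbon double bond of the ring runs between those two.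

Now lift out S7 with both its oxygens as a single unit. That unit is sulfur dioxide, whose two oxygens are alike, so the stereocentre is gone. The four carbons stay behind as an open chain running C6, C9, C5, C8. Each methylene end pairs up with its neighbour, and the old double bond in the middle becomes the single bond of a diene. The chlorine rides along on C9, an inner carbon of that diene. One molecule goes in and two come out, and all six ring bonds change in the same step. At the transition state the reacting atoms form a ring of six atoms, exo in shape.

How high is the pass that leads to the two products?

Each number in a solvent rests on single points at the gas-phase geometries, in electronic energy at B3LYP-D3(BJ)/def2-SVP, and is set against the gas phase; the barrier is counted from the minimum at the reactant end of the path; up to 0.5 kcal/mol counts as about the same.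

For this loss of sulfur dioxide the calculation finds a barrier of 21.1 kcal/mol in the gas phase.

In the conductor-like model acetonitrile raises the barrier by 0.4 kcal/mol and toluene raises it by 0.2 kcal/mol: both count as about the same as in the gas phase.

In SMD acetonitrile raises the barrier by 0.6 kcal/mol and toluene raises it by 0.4 kcal/mol: the second counts as about the same as in the gas phase.

Which of the two continuum models is used, the conductor-like one or SMD, moves the barrier by no more than 0.5 kcal/mol for either solvent.

Charges are IAO charges.

The labelled atoms are S7, C6, C9, C5, C8 and O3, the ring atoms as drawn; at them C6-S7 and C8-O3 break, C6-C9, C5-C8 and O3-S7 rise to double bonds, and C9-C5 drops to a single bond.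

The labelled atoms bear 0.19 e more charge, whatever its sign, at the transition state than at the reactant end of the path.

In every 100 steps computed alike whose labelled atoms bear over 0.10 e more charge, signs aside, at the transition state, acetonitrile in the conductor-like model lowers the barrier in 64, raises it in 16 and leaves it about the same in 20: this step belongs to the 20 with about the same barrier; in SMD acetonitrile raises this step's barrier.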